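Start with what is drawn. The parent case is `[CH2:7]=[CH:4][CH:8]=[CH2:9].c1cc(C[CH:1]=[O:6])co1>>c1cc(C[C@@H:1]2[CH2:7][CH:4]=[CH:8][CH2:9][O:6]2)co1`, and the other case is `FC(F)(F)/[CH:9]=[CH:8]/[CH:4]=[CH2:7].c1cc(C[CH:1]=[O:6])co1>>FC(F)(F)[C@@H:9]1[CH:8]=[CH:4][CH2:7][C@H:1](Cc2ccoc2)[O:6]1`. In both, the aldehyde `[O:6]=[CH:1]Cc1ccoc1` brings C1 and O6. C1 carries one hydrogen and a methylene group that leads on to a furan ring, and O6 is double-bonded to C1. On the diene side, C7 is a bare methylene end in both partners. The one difference lies at the other end of the diene, on C9. In `[CH2:7]=[CH:4][CH:8]=[CH2:9]` that carbon has a hydrogen where `[CH2:7]=[CH:4]/[CH:8]=[CH:9]/C(F)(F)F` has a trifluoromethyl group. The change therefore sits directly on an atom that gains a bond. C7-C1 forms and C9-O6 forms, closing a six-membered ring, while C1-O6, C4-C7 and C8-C9 drop to single bonds and C4-C8 rises to a double bond.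

The forecaster reasoned that the barrier should depend mainly on how readily the diene gives up electron density to the carbonyl. It reasoned that the furan side could not separate the two members. The trifluoromethyl group was expected to pull electron density out of the diene at the very carbon that must bond to oxygen. The forecaster argued that the group would also stiffen that end of the diene. The forecaster concluded that the hydrogen member would have the lower barrier, and it guessed a size for the gap.

Here the level is ωB97M-V/def2-TZVP//B3LYP-D3(BJ)/def2-SVP in the gas phase, energies are told in electronic energy and a barrier is measured from the separated molecules, save where something else is named. The blind forecast that the hydrogen member would have the lower barrier holds: the barrier in electronic energy above the separated molecules at ωB97M-V/def2-TZVP//B3LYP-D3(BJ)/def2-SVP in the gas phase for the trifluoromethyl member, 26.0 kcal/mol, is higher than that for the hydrogen member, 24.7 kcal/mol. As for the size of the gap, the blind forecast of 3.0 kcal/mol for the gap by which the hydrogen member would lie below the other, both barriers taken in electronic energy above the separated molecules at ωB97M-V/def2-TZVP//B3LYP-D3(BJ)/def2-SVP in the gas phase, came out 1.7 kcal/mol too large, which counts as a hit. Across the swap at C9, the barrier in electronic energy above the separated molecules at ωB97M-V/def2-TZVP//B3LYP-D3(BJ)/def2-SVP in the gas phase of the trifluoromethyl member lies 1.3 kcal/mol above that of the hydrogen member.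

Now the transition states, both of them endo. The group stands on C9. The next bond to ask about is C9-O6, then C7-C1 at the plain methylene end. Charges are IAO charges and bond orders are Wiberg bond orders in the IAO basis, at B3LYP-D3(BJ)/def2-SVP. The optimised structure of the hydrogen member has C7-C1 at 2.04 Å and C9-O6 at 2.03 Å at the transition state of the hydrogen member, and the trifluoromethyl member has C7-C1 at 2.01 Å and C9-O6 at 2.04 Å at the transition state of the trifluoromethyl member. Looking across the reacting atoms, the two members are about the same in the C9-O6 distance, the charge on C7, the charge on C1 and the charge on O6, all at the transition state. At the changed carbon, the charge on C9 at the transition state of the trifluoromethyl member, -0.05 e, is more positive than that at the transition state of the hydrogen member, -0.13 e. Along the path, the transition state is central in both members.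

At the product end, the reaction energy in electronic energy between the separate, relaxed molecules of the two sides at ωB97M-V/def2-TZVP//B3LYP-D3(BJ)/def2-SVP in the gas phase for the hydrogen member, -28.2 kcal/mol, and that for the trifluoromethyl member, -28.8 kcal/mol, are about the same. To see how far the effect hangs on the method, set beside it that the barrier in electronic energy above the separated molecules at B3LYP-D3(BJ)/def2-SVP in the gas phase for the hydrogen member, 19.2 kcal/mol, and that for the trifluoromethyl member, 19.5 kcal/mol, are about the same.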